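`C[C:4]#[N+:2][O-:1].CO[C:7]1=[CH:6]CCCC1=O`

Student: When this nitrile oxide adds across the double bond of the methoxy enone, where on the path does the transition state lie, and how high is it?

Tutor: Look at the ring of atoms in which the bonds change. It has five members: O1, N2 and C4 from `C[C:4]#[N+:2][O-:1]`, and C6 and C7 from `CO[C:7]1=[CH:6]CCCC1=O`. In the nitrile oxide, O1 carries the formal negative charge, N2 the formal positive charge, and C4 bears a methyl group. In the other partner, C7 bears the methoxy group and sits next to the ketone carbon of the six-membered ring, while C6 bears one hydrogen.

Now read the product, `CO[C@@:7]12C(=O)CCC[C@@H:6]1[O:1][N:2]=[C:4]2C`. C4 is attached to C7 and O1 is attached to C6. That means C4-C7 forms and O1-C6 forms, and these two new bonds fuse a five-membered ring onto the carbocycle. Inside the reacting ring, C7-C6 drops to a single bond, and C4-N2, drawn triple in the nitrile oxide, is drawn double in the product.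

That leaves your questions open, plus some you did not ask. How far have the two new bonds come at the top of the climb? Do the bond changes happen in one go or in separate phases? What does the molecule look like once the top is passed?

Two conventions are needed for what comes next. For the energies, the level is B3LYP-D3(BJ)/def2-SVP in the gas phase and the energies are given in electronic energy, unless something else is named; a barrier is counted from the complex of the two partners. For the bonds, the bond orders are of Wiberg's kind, in the IAO basis.

Walk along the path from the reactant end and stop at the top. Keep your eye on the two gaps, between C4 and C7 and between O1 and C6. In the calculation, at 39% of the stretch of the path in which the bonds change the electronic energy at B3LYP-D3(BJ)/def2-SVP in the gas phase is 20.6 kcal/mol above the complex of the two partners, with C4-C7 at 2.18 Å (bond order 0.30), O1-C6 at 2.15 Å (0.30). On the location, the transition state comes at 39% of the stretch of the path in which the bonds change, and judged by how far the bond changes have come, the transition state is early. Comparing the two new bonds there, O1-C6 and C4-C7 are about equally far along at the transition state.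

As for the course of the whole path, along the path the bonds change in one stage.

Next, go on toward the product side and look again at the same two distances, and at what has become of the energy. The computed path shows that at 76% of the stretch of the path in which the bonds change the electronic energy at B3LYP-D3(BJ)/def2-SVP in the gas phase is 3.5 kcal/mol above the complex of the two partners, with C4-C7 at 1.78 Å (bond order 0.74), O1-C6 at 1.82 Å (0.68).

Finally, your question on the height. The path's own top corresponds to a barrier in electronic energy above the complex of the two partners at B3LYP-D3(BJ)/def2-SVP in the gas phase that comes to 20.6 kcal/mol. A single-point energy on the same geometries yields a barrier in electronic energy above the complex of the two partners at ωB97M-V/def2-TZVP//B3LYP-D3(BJ)/def2-SVP in the gas phase that comes to 22.0 kcal/mol.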